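`C[c:9]1[n:7][n:3](-c2ccncc2)[c:2](=O)[o:8]1`

Before touching any energy, look at what sits on the five-membered ring. C9 carries a methyl group and is bonded to N7 and O8. N3 carries a pyridine ring, joined through the carbon opposite the pyridine nitrogen, and is bonded to N7 and C2. C2 is the carbonyl carbon, and its neighbours in the ring are N3 and O8. The reaction as drawn is `C[c:9]1[n:7][n:3](-c2ccncc2)[c:2](=O)[o:8]1>>C[C:9]#[N+:7][N-:3]c1ccncc1.O=[C:2]=[O:8]`. The step drawn here, read from left to right, is a loss of carbon dioxide from a 1,3,4-oxadiazol-2(3H)-one to a nitrile imine. Two ring bonds break, C9-O8 and N3-C2. On the right of the arrow, C9-N7 is drawn as a triple bond and C2-O8 as a double bond of carbon dioxide.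

The forecaster pictured both bonds stretching in one motion. It reasoned that both must stretch considerably before carbon dioxide and the new triple bond pay back the cost. The forecaster argued that giving up the ring for a high-energy dipole would not be repaid by carbon dioxide alone. It expected the step to be clearly uphill on the electronic surface.

Now to the energies. What follows is electronic energy at ωB97M-V/def2-TZVP on geometries from B3LYP-D3(BJ)/def2-SVP in the gas phase wherever nothing else is named, with each barrier counted from the reactant at its lowest located minimum. To break the ring, the calculation finds a barrier of 58.9 kcal/mol in electronic energy above the reactant at its lowest located minimum at ωB97M-V/def2-TZVP//B3LYP-D3(BJ)/def2-SVP in the gas phase. As for the climb itself, the blind forecast of 42.0 kcal/mol for the barrier in electronic energy above the reactant at its lowest located minimum at ωB97M-V/def2-TZVP//B3LYP-D3(BJ)/def2-SVP in the gas phase came out 16.9 kcal/mol too low.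

The same saddle point can be quoted in several kinds of energy, so take them in turn. Adding zero-point energy gives a barrier of 55.3 kcal/mol in electronic energy with zero-point energy above the reactant at its lowest located minimum at ωB97M-V/def2-TZVP//B3LYP-D3(BJ)/def2-SVP in the gas phase. Enthalpy comes with a barrier of 56.2 kcal/mol in enthalpy above the reactant at its lowest located minimum at ωB97M-V/def2-TZVP//B3LYP-D3(BJ)/def2-SVP in the gas phase. The activation quantity that a rate constant is tied to is the gap between the transition state and the starting material. The harmonic treatment gives a barrier of 53.5 kcal/mol in free energy (harmonic, 1 atm) above the reactant at its lowest located minimum at ωB97M-V/def2-TZVP//B3LYP-D3(BJ)/def2-SVP in the gas phase. The treatment of low modes brings a barrier of 54.1 kcal/mol in free energy (low modes after Grimme, 1 atm) above the reactant at its lowest located minimum at ωB97M-V/def2-TZVP//B3LYP-D3(BJ)/def2-SVP in the gas phase. Switching the standard state brings a barrier of 53.5 kcal/mol in free energy (harmonic, 1 M) above the reactant at its lowest located minimum at ωB97M-V/def2-TZVP//B3LYP-D3(BJ)/def2-SVP in the gas phase and a barrier of 54.1 kcal/mol in free energy (low modes after Grimme, 1 M) above the reactant at its lowest located minimum at ωB97M-V/def2-TZVP//B3LYP-D3(BJ)/def2-SVP in the gas phase.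

The step ends on a reaction energy in electronic energy between the minima at the two ends of the path at B3LYP-D3(BJ)/def2-SVP in the gas phase that comes to 37.0 kcal/mol. The path also carries a reaction energy in electronic energy between the minima at the two ends of the path at ωB97M-V/def2-TZVP//B3LYP-D3(BJ)/def2-SVP in the gas phase that comes to 42.4 kcal/mol. The fragments show a reaction energy in electronic energy between the separate, relaxed molecules of the two sides at ωB97M-V/def2-TZVP//B3LYP-D3(BJ)/def2-SVP in the gas phase that comes to 47.6 kcal/mol. The blind forecast of 25.0 kcal/mol for the reaction energy in electronic energy between the separate, relaxed molecules of the two sides at ωB97M-V/def2-TZVP//B3LYP-D3(BJ)/def2-SVP in the gas phase came out 22.6 kcal/mol too low.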